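`Fc1ccccc1[C@:9]12O[C@H:2]([CH:8]=[CH:4]1)[C:1](C(F)(F)F)=[C:5]2C(F)(F)F>>Fc1ccccc1-[c:9]1o[cH:2][cH:8][cH:4]1.FC(F)(F)[C:1]#[C:5]C(F)(F)F`

`FC(F)(F)[C:1]1=[C:5](C(F)(F)F)[C@@H:9]2O[C@H:2]1[CH:8]=[CH:4]2>>FC(F)(F)[C:1]#[C:5]C(F)(F)F.o1[cH:9][cH:4][cH:8][cH:2]1`

The two reactions drawn here belong to one class: read from left to right, each is a retro-Diels-Alder loss of an alkyne from a 7-oxanorbornadiene to a furan.

The 2-fluorophenyl member and the hydrogen member share one bicyclic skeleton and one set of bond changes. In each, a six-membered carbon ring runs through C9, C5, C1, C2, C8 and C4, and a bridging oxygen links the bridgeheads C9 and C2. C1 and C5 are joined by a double bond, and each carries a trifluoromethyl group. C4 and C8 are joined by a second double bond, and each carries a hydrogen, as does C2.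

Two bonds break: C9-C5 and C2-C1. No bond forms between atoms that were apart in the reactant. Among the bonds that remain, C1-C5 rises to a triple bond, C9-C4 and C8-C2 each rise to a double bond, and C4-C8 drops to a single bond. The oxygen keeps both of its bonds and ends up in a five-membered ring with C9, C4, C8 and C2.

The one changed group stands on C9, an atom of the breaking bond C9-C5. In the 2-fluorophenyl member, C9 bears a benzene ring with fluorine on the ring carbon adjacent to the point of attachment. In the hydrogen member, C9 bears a hydrogen.

Both reactions release the same alkyne, built from C1 and C5. The furan from the hydrogen member is unsubstituted, and the furan from the 2-fluorophenyl member carries that group on C9, a ring carbon next to the oxygen.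

The two barriers have one kind of zero: the reactant at its lowest located minimum; the barriers are told in electronic energy, in the gas phase; a gap is called only where it is larger than 1.0 kcal/mol; no structure is optimised anew for either level: the geometries are those of B3LYP-D3(BJ)/def2-SVP.

At M06-2X/def2-TZVP one finds a barrier of 30.6 kcal/mol for the 2-fluorophenyl member and of 34.0 kcal/mol for the hydrogen member; between the two lies a gap of 3.4 kcal/mol, the 2-fluorophenyl member being the lower.

At ωB97M-V/def2-TZVP the barrier is 35.2 kcal/mol for the 2-fluorophenyl member and 37.9 kcal/mol for the hydrogen member; the 2-fluorophenyl member's is the lower by 2.7 kcal/mol.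

The 2-fluorophenyl member's barrier moves by +4.6 kcal/mol from M06-2X/def2-TZVP to ωB97M-V/def2-TZVP, the hydrogen member's by +3.9 kcal/mol; with its sign, as the hydrogen member's barrier less the 2-fluorophenyl member's, the gap reads +3.4 kcal/mol and then +2.7 kcal/mol: a move of 0.7 kcal/mol.

Over 202 counted pairs, made of 157 reactions of this class, a gap moves by 0.2 kcal/mol in the median where a barrier moves by 3.9 kcal/mol (sizes alone), and by 0.4 kcal/mol or less in eight pairs of ten; counted over the 83 pairs whose gap is called at M06-2X/def2-TZVP: the same order at ωB97M-V/def2-TZVP in 77, the other order in none, too close to call in 6; this pair is among those counted.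

For a further pair of this class, the gap at ωB97M-V/def2-TZVP is usually found within 0.4 kcal/mol of the gap at M06-2X/def2-TZVP; a barrier by itself moves by 3.9 kcal/mol in the median, at least twice as far as a gap (0.2 kcal/mol); how true either level is lies outside these numbers.

The gap of this pair moves by 0.7 kcal/mol, which lies beyond the 0.4 kcal/mol of eight in ten; and the order stands: the lower barrier is the 2-fluorophenyl member's at M06-2X/def2-TZVP and at ωB97M-V/def2-TZVP.

How often such an estimate holds was counted on some computed cases of the class; for further cases it may hold less often.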